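In `CC(=O)[N-:1][N+:9](C)=[CH2:7]` the acetyl group sits on N1, which carries the formal negative charge. N9 bears the formal positive charge and a methyl group, and it is joined by a double bond to the methylene carbon C7. N1 and C7 are thus the two ends of a chain of three atoms, with N9 between them. In `Fc1ccc([C:6]#[CH:4])cc1` the triple bond joins C4, which carries a hydrogen, to C6, which carries the fluorophenyl group.

Both paths start from these two molecules and make one carbon-carbon bond and one carbon-nitrogen bond. They differ in which alkyne carbon goes to which end of the chain, and each closes a five-membered ring that holds both nitrogens. The substituted carbon at carbon path is drawn as `CC(=O)[N-:1][N+:9](C)=[CH2:7].Fc1ccc([C:6]#[CH:4])cc1>>CC(=O)[N:1]1[N:9](C)[CH2:7][C:6](c2ccc(F)cc2)=[CH:4]1`: C7-C6 forms, N1-C4 forms, and the product is `CC(=O)N1C=C(c2ccc(F)cc2)CN1C`. The substituted carbon at nitrogen path is drawn as `CC(=O)[N-:1][N+:9](C)=[CH2:7].Fc1ccc([C:6]#[CH:4])cc1>>CC(=O)[N:1]1[N:9](C)[CH2:7][CH:4]=[C:6]1c1ccc(F)cc1`: C7-C4 forms, N1-C6 forms, and the product is `CC(=O)[N:1]1[C:6](c2ccc(F)cc2)=[CH:4][CH2:7][N:9]1C`, with the fluorophenyl group on the ring carbon bonded to N1. In both products C7-N9 drops to a single bond and C4-C6 drops to a double bond.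

From these structures the forecaster reasoned that the chain of three atoms would be the electron-rich partner. It mistakenly thought that the highest occupied orbital would be concentrated on C7, since the acetyl group would drain the negative charge on N1; in an azomethine imine such as this, that orbital is larger on the end nitrogen. The forecaster expected the largest accepting lobe of the alkyne at C4, because the aryl group would pull density toward C6. Matching those lobes, as the forecaster placed them, would pair C7 with C4. The forecaster reasoned further that carbon-carbon bonding would run ahead of carbon-nitrogen bonding. It argued that the alkyne carbon not yet bonded would then carry radical-like or partial charge character. An aryl group on that carbon should stabilise this character, and on the carbon already bonded it would contribute little. The forecaster expected that the path placing the substituted carbon at nitrogen would have the lower barrier, and it guessed a size for the gap between the two paths.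

Unless something else is named, barriers are counted from the separated molecules and given in electronic energy, in the gas phase, at ωB97M-V/def2-TZVP//B3LYP-D3(BJ)/def2-SVP. On the direction, the blind forecast that the substituted carbon at nitrogen path would have the lower barrier holds: the barrier in electronic energy above the separated molecules at ωB97M-V/def2-TZVP//B3LYP-D3(BJ)/def2-SVP in the gas phase on the substituted carbon at carbon path, 13.6 kcal/mol, is higher than that on the substituted carbon at nitrogen path, 12.4 kcal/mol. The blind forecast of 3.0 kcal/mol for the gap by which the substituted carbon at nitrogen path would lie below the other, both barriers taken in electronic energy above the separated molecules at ωB97M-V/def2-TZVP//B3LYP-D3(BJ)/def2-SVP in the gas phase, came out 1.8 kcal/mol too large, which counts as a hit. In the calculation, the barrier in electronic energy above the separated molecules at ωB97M-V/def2-TZVP//B3LYP-D3(BJ)/def2-SVP in the gas phase of the substituted carbon at nitrogen path lies 1.2 kcal/mol below that of the substituted carbon at carbon path, and the substituted carbon at nitrogen path is favoured over the substituted carbon at carbon path, of the paths computed.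

The two transition states remain to be compared. By bond order is meant the Wiberg bond order in the IAO basis, at B3LYP-D3(BJ)/def2-SVP. The transition state is early in both paths. How far have the new bonds come on each path? C7-C6 has made 25% of its change in bond order at the transition state of the substituted carbon at carbon path, and N1-C4 has made 27% of its change in bond order. N1-C4 and C7-C6 are about equally far along at the transition state of the substituted carbon at carbon path, with a synchronicity of 0.95 at the transition state of the substituted carbon at carbon path.

The second path makes C7-C4 and N1-C6. C7-C4 has made 34% of its change in bond order at the transition state of the substituted carbon at nitrogen path, and N1-C6 has made 15% of its change in bond order. At the transition state of the substituted carbon at nitrogen path, N1-C6 is less advanced than C7-C4, with a synchronicity of 0.61 at the transition state of the substituted carbon at nitrogen path.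

Set side by side, the synchronicity at the transition state of the substituted carbon at nitrogen path, 0.61, is smaller than that at the transition state of the substituted carbon at carbon path, 0.95. The mean share of their change in bond order that the two forming bonds have made at the transition state of the substituted carbon at carbon path, 26%, and that at the transition state of the substituted carbon at nitrogen path, 24%, are about the same.

And the two products? For these, the reaction energy in electronic energy between the separate, relaxed molecules of the two sides at ωB97M-V/def2-TZVP//B3LYP-D3(BJ)/def2-SVP in the gas phase on the substituted carbon at nitrogen path, -61.9 kcal/mol, is higher than that on the substituted carbon at carbon path, -63.6 kcal/mol. With the method that supplied the geometries, the barrier in electronic energy above the separated molecules at B3LYP-D3(BJ)/def2-SVP in the gas phase on the substituted carbon at nitrogen path, 5.9 kcal/mol, is lower than that on the substituted carbon at carbon path, 8.5 kcal/mol.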